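The reaction as drawn is `c1c(/C=C/[C@@H]2CC=CC(=O)N2[C:2](/[CH:1]=[CH:4]/C)=O)cccc1.C(C(OC)=O)[S-:6]>>O(C)C(=O)C[S:6][C@@H:4](C)/[CH:1]=[C:2](\[O-])N1[C@@H](CC=CC1=O)/C=C/c1ccccc1`.

On the left stand two partners. The substrate has a methyl group on C4 and a double bond between C4 and C1. C2 is a carbonyl carbon bonded to the nitrogen of a six-membered ring, and that ring holds a second carbonyl group and a ring double bond. The thioglycolate thiolate carries its negative charge on S6 and also holds a methyl ester group. On the right, C4-S6 forms, C4-C1 turns into a single bond, C1-C2 rises to a double bond, the carbonyl bond at C2 drops to a single bond, and the negative charge stands on the oxygen on C2.

This is a conjugate addition of a thiolate to an unsaturated carbonyl compound.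

How high should the barrier be? The forecaster had the drawings, the changing bonds, the method and what was asked, but no number. The forecaster reasoned that the nitrogen on C2 also bore the lactam carbonyl and gave little to C2. That should leave the carbonyl on C2 more electrophilic than in a simple amide. The enolate should gain some stabilization from the neighbouring imide. The methyl group on C4 should raise the barrier a little. The ester group should tie up some of the thiolate's charge and leave it less eager than a simple alkyl thiolate. The forecaster pictured the anion in the gas phase held by contacts to the carbonyl groups and to polarized hydrogens. That binding should be partly given up as sulfur came to C4. Charge delocalization in the product should favour the addition. The forecaster guessed one figure for the barrier.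

And the forming bond? A soft nucleophile, a delocalized product and a nearly balanced or mildly exothermic step should give a transition state between early and intermediate. The forecaster concluded that C4-S6 should remain much longer than a finished sulfur-carbon single bond. The forecaster guessed one length for it.

For the energies that come, gas-phase electronic energy is meant, measured from the partners' complex. Behind geometries and energies stands a neural network potential, OrbMol v2. The potential was built to copy ωB97M-V/def2-TZVPD. Energies and geometries both carry a correction from a small network trained on similar steps at the potential's target DFT level.

The step as drawn has a 6.2 kcal/mol barrier. The blind guess of 7.0 kcal/mol for the barrier came out 0.8 kcal/mol too high. Only one starting conformer and arrangement of the partners was followed.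

The balance between the two sides is a -1.7 kcal/mol reaction energy from the first minimum to the last.

Next, the bonds themselves. Bond orders (Wiberg) and charges are those of GFN2-xTB. The saddle point carries a C4-S6 bond order of 0.38 in the transition structure, a C4-C1 bond order of 1.49 and a C1-C2 bond order of 1.25.

What of the two partners at that saddle point? Here the thioglycolate thiolate has given up electron density at the transition state, and the substrate has taken up electron density at the saddle point.

Last, the new bond in distance. The product shows C4-S6 measuring 1.88 Å at the end of the path, and the saddle point shows C4-S6 of length 2.43 Å in the transition structure. The forecast of 2.45 Å for C4-S6 turned out 0.02 Å too long. The saddle point lies below the separated partners.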